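`COC(=O)C[S:7]C.CC(C)[C:3](=[O:1])[O:8][OH:9]`

Notes on the step between the sulfide and the peroxy acid. S7 carries two carbon neighbours: a methyl group and a methylene group, and that methylene is attached to the carbonyl carbon of a methyl ester. The other partner has C3 at its centre, with an isopropyl group, a double bond to O1 and a single bond to O8. O8 is bonded to O9, and O9 carries H9, so the peroxy end runs C3, O8, O9, H9 as a chain. With labels, the reaction is `COC(=O)C[S:7]C.CC(C)[C:3](=[O:1])[O:8][OH:9]>>COC(=O)C[S@:7](C)=[O:9].CC(C)[C:3]([OH:1])=[O:8]`.

Now walk across the arrow, one atom at a time. S7 has two neighbours on the left and three on the right. The new one is O9, drawn with a double bond to sulfur, so S7-O9 forms and the sulfide becomes a sulfoxide, drawn with one defined configuration at S7. O9 arrives there alone. Both of its old neighbours are gone, so O9-O8 breaks and O9-H9 breaks. The right-hand side puts H9 on O1, and H9-O1 is a new bond.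

That leaves the acid end to sort out. On the left O1 is the carbonyl oxygen and O8 is the oxygen in the peroxy link. On the right the two have traded roles: C3-O1 drops to a single bond and O8-C3 rises to a double bond. Note to self: this is easy to get backwards. The product is a carboxylic acid with the isopropyl group still on C3. The methyl group on S7, the methylene group and the ester group carry none of the changing bonds. Count for the step: two bonds form, two break, two change order.

What does all of that cost?

Energies are electronic, at B3LYP-D3(BJ)/def2-SVP; the barrier is counted from the complex of the two partners; each number in a solvent rests on single points at the gas-phase geometries and is set against the gas phase; 0.5 kcal/mol or less counts as about the same.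

The calculation finds a barrier of 14.6 kcal/mol in the gas phase for this step.

In the conductor-like model acetonitrile lowers the barrier by 4.7 kcal/mol and toluene lowers it by 2.5 kcal/mol.

In SMD acetonitrile lowers the barrier by 3.3 kcal/mol and toluene lowers it by 1.7 kcal/mol.

For acetonitrile SMD leaves the barrier 1.4 kcal/mol above the conductor-like model's, the larger of the two gaps between the models.

The charges are IAO charges.

The named atoms as drawn are S7, the sulfur of the sulfide; O9 and O8, the two peroxy oxygens; H9, the hydrogen on O9; and C3 and O1, the carbon and oxygen of the carbonyl group; at them S7-O9 and H9-O1 form, O9-H9 and O9-O8 break, O8-C3 rises to a double bond and C3-O1 drops to a single bond.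

The named atoms bear 0.70 e more charge, whatever its sign, at the transition state than at the reactant end of the path.

Take 100 steps computed alike whose named atoms bear over 0.10 e more charge, signs aside, at the transition state: acetonitrile in the conductor-like model lowers the barrier in 62 of them, leaves it about the same in 21 and raises it in 17; this step is among the 62 with the lower barrier; in SMD acetonitrile lowers this step's barrier.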